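I start from the drawing: `CN(C)C(=O)[C:9]1=[CH:7][C@H:2](C)[S:5](=O)(=O)[CH2:1]1>>CN(C)C(=O)[C:9](/[CH:7]=[CH:2]\C)=[CH2:1].O=[S:5]=O`. C2 carries a methyl group and one hydrogen, and it is bonded to S5. C1 is a methylene carbon, also bonded to S5. S5 carries two oxygens. C9 carries the dimethylamide group and is joined to C1 and, by the ring double bond, to C7. C7 bears one hydrogen and links C9 to C2. The ring as drawn has five atoms.

Now the bonds, one by one. C2-S5 breaks. C1-S5 breaks. That frees S5 with its two oxygens as `O=S=O`. C2-C7 rises to a double bond. C9-C1 rises to a double bond. C7-C9 drops to a single bond. I am left with the diene `[CH2:1]=[C:9](/[CH:7]=[CH:2]\C)C(=O)N(C)C`, which keeps the methyl group on C2 and the dimethylamide group on C9. As drawn, from left to right, this step is a cheletropic loss of sulfur dioxide from a 3-sulfolene to a diene.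

Next I fix the geometries. The saddle point and the minima on both sides were optimised at B3LYP-D3(BJ)/def2-SVP in gas phase. Every other level here is a single point on those geometries.

Three questions stay open for me. How high is the saddle point above the reactant? What energy separates the two sides? How far does each number differ from level to level?

Barriers are counted from the reactant at its lowest located minimum; unless something else is named they are given in electronic energy, in the gas phase, at B3LYP-D3(BJ)/def2-SVP. I begin with the geometry's own level. The calculation gives a barrier of 22.3 kcal/mol in electronic energy above the reactant at its lowest located minimum at B3LYP-D3(BJ)/def2-SVP in the gas phase. For the two sides I write down a reaction energy in electronic energy between the separate, relaxed molecules of the two sides at B3LYP-D3(BJ)/def2-SVP in the gas phase that comes to 11.4 kcal/mol.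

The next level keeps the functional of the last one and takes another basis set. Here the saddle point comes out with a barrier of 28.0 kcal/mol in electronic energy above the reactant at its lowest located minimum at B3LYP-D3(BJ)/def2-TZVP//B3LYP-D3(BJ)/def2-SVP in the gas phase. The two sides show a reaction energy in electronic energy between the separate, relaxed molecules of the two sides at B3LYP-D3(BJ)/def2-TZVP//B3LYP-D3(BJ)/def2-SVP in the gas phase that comes to 14.6 kcal/mol. Set against B3LYP-D3(BJ)/def2-SVP, B3LYP-D3(BJ)/def2-TZVP//B3LYP-D3(BJ)/def2-SVP raises the barrier, counted from the reactant at its lowest located minimum, by 5.7 kcal/mol, both in electronic energy in the gas phase.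

The final level keeps the basis set of the one before and carries another functional. For the saddle point I now have a barrier of 37.9 kcal/mol in electronic energy above the reactant at its lowest located minimum at ωB97X-D/def2-TZVP//B3LYP-D3(BJ)/def2-SVP in the gas phase. The two sides show a reaction energy in electronic energy between the separate, relaxed molecules of the two sides at ωB97X-D/def2-TZVP//B3LYP-D3(BJ)/def2-SVP in the gas phase that comes to 18.6 kcal/mol. Set against B3LYP-D3(BJ)/def2-SVP, ωB97X-D/def2-TZVP//B3LYP-D3(BJ)/def2-SVP raises the barrier, counted from the reactant at its lowest located minimum, by 15.6 kcal/mol, both in electronic energy in the gas phase.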